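Which groups sit at the reacting atoms of this step, and which bonds are new once the two molecules have joined?

Start with the groups at the reacting atoms, as the drawing gives them: `CC/[CH:6]=[N+:7](/C)[CH2-:4].N#CC[C:1]#[CH:2]>>CC[C@H:6]1[N:7](C)[CH2:4][C:1](CC#N)=[CH:2]1`.

As drawn, from left to right, this step is a 1,3-dipolar cycloaddition of an azomethine ylide to an alkyne.

In the ylide, C6 carries an ethyl group and one hydrogen and is double-bonded to N7. N7 carries a methyl group and the formal positive charge. C4 is a methylene end bonded to N7, and it bears the formal negative charge. In the alkyne, C1 and C2 are joined by the triple bond. C2 carries one hydrogen, and C1 carries a cyanomethyl group, whose methylene stands between C1 and the cyano group.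

The right side is one molecule, with a ring of five atoms: N7, C4, C1, C2 and C6. Two bonds form: C6-C2 and C4-C1. No pair of bonded atoms comes apart. C6-N7 drops to a single bond. C2-C1, a triple bond in the alkyne, is a double bond in the product. Neither formal charge remains. C6 is a stereocentre in the product, where it bears the ethyl group, one hydrogen, N7 and C2.

The two levels differ in how the energy is computed, not in the structures: the geometries are those of B3LYP-D3(BJ)/def2-SVP; a reaction energy is the difference between the separate, relaxed molecules of the two sides; electronic energies in the gas phase are used throughout. At M06-2X/def2-TZVP this step's reaction energy is -85.0 kcal/mol; at ωB97M-V/def2-TZVP it is -90.0 kcal/mol; the shift is -5.0 kcal/mol. For this class (482 counted steps), the same change of level shifts the reaction energy by -5.5 kcal/mol in the median, by -6.7 kcal/mol to -4.3 kcal/mol in eight of ten; this step is among those counted and lies inside that span. On a further step of the class, take 5.5 kcal/mol off the value at M06-2X/def2-TZVP, and the result estimates that step's reaction energy at ωB97M-V/def2-TZVP, allowing 1.2 kcal/mol (how far that span reaches from its median); what the margin covers is the shift's spread among the counted steps, not the error of either level. Applied to this step, the rule turns -85.0 kcal/mol into -90.5 kcal/mol (less 5.5 kcal/mol), where ωB97M-V/def2-TZVP gives -90.0 kcal/mol; the difference, 0.5 kcal/mol, is inside the margin.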